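Groups at the reacting atoms come straight off the drawings. In `O=[C:7]=[CH2:9]`, the parent ketene, C7 bears the oxygen and is double-bonded to C9, and C9 is a methylene end with two hydrogens and no other group. In `C[Si](C)(C)[C:6]#[CH:8]`, a terminal alkyne, C6 bears the trimethylsilyl group through a carbon-silicon bond, and C8 bears one hydrogen. So the two alkyne carbons differ as drawn, one silyl-bearing and one hydrogen-bearing, and the two ketene carbons differ as well, one carbonyl carbon and one methylene carbon.

The whole step as drawn: `O=[C:7]=[CH2:9].C[Si](C)(C)[C:6]#[CH:8]>>C[Si](C)(C)[C:6]1=[CH:8][CH2:9][C:7]1=O`.

The step drawn here, read from left to right, is a [2+2] cycloaddition of a ketene with an alkyne to a cyclobutenone.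

Two bonds form, each joining a carbon of the ketene to a carbon of the alkyne. C9-C8 forms between the methylene end and the hydrogen-bearing alkyne carbon. C7-C6 forms between the carbonyl carbon and the silyl-bearing alkyne carbon. The pairing drawn here therefore puts the carbonyl carbon on the carbon with the trimethylsilyl group. Within the ketene, C9-C7 drops to a single bond. Within the alkyne, C6-C8 is a triple bond, and in the product it is a double bond. The carbon-oxygen double bond stays as drawn, the silyl group stays on C6, and the hydrogen stays on C8. All atoms of both molecules end up in the one product. New in `C[Si](C)(C)[C:6]1=[CH:8][CH2:9][C:7]1=O` is a four-membered carbon ring: C6 now bears the silyl group and the bond to the ring ketone carbon C7, and C9 is a ring methylene with its two hydrogens.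

The geometries come from B3LYP-D3(BJ)/def2-SVP; the barriers, electronic energies in the gas phase, count from the separated molecules.

The barrier of this step: 23.5 kcal/mol at B3LYP-D3(BJ)/def2-SVP; 29.9 kcal/mol at ωB97M-V/def2-TZVP; the move, +6.4 kcal/mol.

Over 51 steps of the class, computed alike, that change has a median of +6.7 kcal/mol; its middle eight tenths run from +5.7 kcal/mol to +7.8 kcal/mol: this step lies inside that span.

In eight of ten or more of these steps the class's median, added to the barrier at B3LYP-D3(BJ)/def2-SVP, gave the barrier at ωB97M-V/def2-TZVP to within 1.1 kcal/mol: on a next step of the class computed alike allow for that much.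

For this step the sum is 30.2 kcal/mol and the barrier at ωB97M-V/def2-TZVP 29.9 kcal/mol: 0.3 kcal/mol apart, within the allowance; without the median added the miss is 6.4 kcal/mol; this step is itself among the 51 steps counted.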